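The question is how high the barrier of the step below is, and which of its several correct values is meant. The reaction as drawn is `CC1(C)[C@H](C(=O)OCc2ccc(C(=O)[O-])cc2)N2C(=O)[C@H](NC(=O)C(F)(F)F)[C@@H]2[S@@+:2]1[O-:4].C[CH2:1][Br:7]>>CC1(C)[C@H](C(=O)OCc2ccc(C(=O)[O-])cc2)N2C(=O)[C@H](NC(=O)C(F)(F)F)[C@@H]2[S@@+:2]1[O:4][CH2:1]C.[Br-:7]`. O4 carries a negative formal charge and sits on S2, which carries a positive formal charge. S2 is also bonded to two ring carbons: one bears two methyl groups, and the other is shared by both rings. The substrate has a five-membered ring fused to a four-membered ring. That four-membered ring bears a trifluoroacetyl amide group, and the five-membered ring bears an ester group whose benzene ring carries a carboxylate. C1 of the bromoethane bears Br7 and a methyl group. O4-C1 forms and C1-Br7 breaks. In the product O4 bears the ethyl group and remains on S2. Bromide is the second product. In kind, the step is a displacement of halide from an alkyl halide by an anion. How high is the barrier of this step? For the answer, gas-phase electronic energy is meant, counted from the separate molecules, save where noted. A neural network potential named OrbMol v2 provided geometries and energies. This step has a barrier of 30.9 kcal/mol, in electronic energy, above the separated molecules. What does the kind of energy do to this value? The treatment of low modes after Grimme gives each vibration an entropy between that of a harmonic oscillator and that of a free rotor, the closer to the rotor the softer the vibration, while zero-point energy and enthalpy stay harmonic. With this treatment this step has a barrier of 43.5 kcal/mol, in free energy (298 K and 1 atm, Grimme's treatment of low modes), above the isolated molecules. Put as a shift, in free energy, the barrier counted from the separate molecules lies 12.6 kcal/mol higher than in electronic energy. What does the choice of zero do? The same saddle point carries a barrier of 36.3 kcal/mol, in electronic energy, above the two partners' complex. The electronic barrier is 5.4 kcal/mol higher from the two partners' complex than from the separate molecules. Beside it stands a barrier of 36.1 kcal/mol, in free energy, above the partners' complex. The path was traced from a single initial conformer. The potential was trained to match ωB97M-V with def2-TZVPD.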